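`C[C:1]#[N+:8][O-:7].C/[CH:4]=[CH:3]\Cl>>C[C:1]1=[N:8][O:7][C@@H:4](C)[C@H:3]1Cl`

`C[C:1]#[N+:8][O-:7].CO/[CH:3]=[CH:4]\C>>CO[C@H:3]1[C:1](C)=[N:8][O:7][C@H:4]1C`

Each of the two reactions drawn here, read from left to right, is a 1,3-dipolar cycloaddition of a nitrile oxide to an alkene.

One swap separates the two drawings: the chloro member has a chlorine on C3, the methoxy member has a methoxy group on C3. Everything else is shared. One partner in both is acetonitrile oxide, the chain C1, N8, O7 with a methyl on C1, a positive charge on N8 and a negative charge on O7. The other partner is a cis alkene with the double bond C3-C4 and a methyl on C4. Two bonds form in both members: C1-C3 and O7-C4. C3-C4 drops to a single bond, and C1-N8 is drawn triple in the reactant and double in the product. The varied group sits directly on C3, an atom that gains a bond. Each product is a five-membered ring of C1, N8, O7, C4 and C3, an isoxazoline with methyls on C1 and C4 and the varied group on C3.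

One set of geometries, from B3LYP-D3(BJ)/def2-SVP, serves both levels; a barrier means, for both members, the height above the separated molecules; the kind of energy and the medium stay the same throughout: electronic energy, in the gas phase; gaps of 1.0 kcal/mol or less are left uncalled.

For the chloro member the barrier at B3LYP-D3(BJ)/def2-SVP is 10.6 kcal/mol, for the methoxy member it is 13.3 kcal/mol; the chloro member's is the lower by 2.7 kcal/mol.

At ωB97M-V/def2-TZVP, the chloro member has a barrier of 15.1 kcal/mol and the methoxy member one of 17.5 kcal/mol; the chloro member's is the lower by 2.4 kcal/mol.

The barriers move by +4.5 kcal/mol for the chloro member and by +4.2 kcal/mol for the methoxy member between B3LYP-D3(BJ)/def2-SVP and ωB97M-V/def2-TZVP; the methoxy member's barrier less the chloro member's makes a gap of +2.7 kcal/mol before the change and of +2.4 kcal/mol after, a move of 0.3 kcal/mol.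

With 781 pairs of 884 reactions of this class counted, a gap moves by 0.3 kcal/mol in the median where a barrier moves by 4.8 kcal/mol (sizes alone), and by 0.6 kcal/mol or less in eight pairs of ten; 445 of the pairs have a gap that is called at B3LYP-D3(BJ)/def2-SVP: at ωB97M-V/def2-TZVP the order is kept in 409 of these, turned round in none and too close to call in 36; the count holds this pair too.

With a further pair of the class in view, the estimate of the gap at ωB97M-V/def2-TZVP is the gap at B3LYP-D3(BJ)/def2-SVP, to within 0.6 kcal/mol in eight cases of ten; the barriers themselves move at least twice as far: 4.8 kcal/mol in the median against 0.3 kcal/mol; how true either level is lies outside these numbers.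

This pair's own move of the gap, 0.3 kcal/mol, lies within the 0.6 kcal/mol of eight in ten; and the order stands: the lower barrier is the chloro member's at B3LYP-D3(BJ)/def2-SVP and at ωB97M-V/def2-TZVP.

How often such an estimate holds was counted on some computed cases of the class; for further cases it may hold less often.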